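`C[N+:4](C)([O-:3])[CH2:1]/[CH:7]=[CH:9]/c1cccc(F)c1`

C9-O3 must form and C1-N4 must break in `C[N+:4](C)([O-:3])[CH2:1]/[CH:7]=[CH:9]/c1cccc(F)c1>>C[N:4](C)[O:3][C@@H:9](c1cccc(F)c1)[CH:7]=[CH2:1]`.

As drawn, from left to right, this step is a [2,3]-Meisenheimer rearrangement of an allylic amine oxide.

What is the reactant? It is a neutral molecule with two formal charges: N4 carries the positive charge and O3, bonded to it, the negative one. N4 also bears two methyl groups and the methylene carbon C1.

What lies between the atoms that have to meet? C1 is bonded to C7, and C7 is double-bonded to C9. C9 carries one hydrogen and a phenyl ring with a fluorine meta to the point of attachment. O3 and C9 are the two ends of a chain of five atoms: O3, N4, C1, C7, C9.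

What happens to the carbon chain? C7-C1 rises to a double bond, and C9-C7 drops to a single bond.

What is new in the product? The formal charges are gone. C9 is now a stereocentre bearing O3, and C1 is the terminal methylene of a vinyl group. N4 is a neutral amine nitrogen, bonded to O3 and the two methyl groups.

The geometries come from B3LYP-D3(BJ)/def2-SVP; the barriers, electronic energies in the gas phase, count from the reactant at its lowest located minimum. The barrier of this step: 22.2 kcal/mol at M06-2X/def2-TZVP; 20.4 kcal/mol at ωB97M-V/def2-TZVP; the move, -1.8 kcal/mol. Its class, 33 steps computed alike, has a median of -1.5 kcal/mol for that change, with eight of ten from -1.9 kcal/mol to +0.2 kcal/mol: this step lies inside that span. The class moves by -1.5 kcal/mol in the median, by less than its allowance; on a single step the median may help or not; for a next step of this class computed alike, add the class's median to its barrier at M06-2X/def2-TZVP and allow 1.7 kcal/mol either way for the barrier at ωB97M-V/def2-TZVP: eight of ten or more of the counted steps lay inside. Left as it stands, this step's 22.2 kcal/mol at M06-2X/def2-TZVP lies 1.8 kcal/mol from its barrier at ωB97M-V/def2-TZVP; the class's median added gives a sum of 20.7 kcal/mol, 0.3 kcal/mol away: within the allowance. This step is one of the 33 steps counted.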